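Reading left to right in `O=C[C:1](=[CH2:4])[CH2:7][S:9][C:3]#[N:6]>>O=C[C:1]([CH2:4][N:6]=[C:3]=[S:9])=[CH2:7]`, a chemist has one bond to make and one to break: N6-C4 has to form and S9-C7 has to break. In the reactant, S9 is bonded to the methylene carbon C7, and the cyano group hangs from S9 through C3, with N6 at its end. C1 carries the aldehyde group, C7 and the terminal methylene carbon C4. In the product, N6 is bonded to C4, C3 stands between N6 and S9, and C7 is now the terminal methylene carbon. C1-C4 drops to a single bond, C7-C1 rises to a double bond, C3-N6 drops to a double bond, and C3-S9 rises to a double bond.

As drawn, from left to right, this step is a [3,3]-sigmatropic rearrangement of an allylic cyanate or thiocyanate to an isocyanate or isothiocyanate.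

The saddle point of this step and the minima on both sides were optimised at B3LYP-D3(BJ)/def2-SVP; every other level here is a single point on those geometries. At the saddle point the reacting atoms form a ring of six atoms. Anyone planning around this step has two questions: how high is the barrier, and how far does that number differ from one level to the next?

Unless something else is named, an energy here is an electronic energy at B3LYP-D3(BJ)/def2-SVP in the gas phase, and a barrier is counted from the reactant at its lowest located minimum. The calculation finds a 20.1 kcal/mol barrier above the reactant at its lowest located minimum, in electronic energy at B3LYP-D3(BJ)/def2-SVP in the gas phase. A single point on the same structures gives a 26.0 kcal/mol barrier above the reactant at its lowest located minimum, in electronic energy at M06-2X/6-31G(d)//B3LYP-D3(BJ)/def2-SVP in the gas phase. Another single point returns a 27.1 kcal/mol barrier above the reactant at its lowest located minimum, in electronic energy at ωB97X-D/6-311+G(d,p)//B3LYP-D3(BJ)/def2-SVP in the gas phase.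

Now the two ends of the step: where does the product lie against the reactant? The starting level returns a reaction energy between the reactant and the product, each at its lowest located minimum, in electronic energy at B3LYP-D3(BJ)/def2-SVP in the gas phase that comes to -10.1 kcal/mol. Next stands a reaction energy between the reactant and the product, each at its lowest located minimum, in electronic energy at M06-2X/6-31G(d)//B3LYP-D3(BJ)/def2-SVP in the gas phase that comes to -5.2 kcal/mol. The remaining single point delivers a reaction energy between the reactant and the product, each at its lowest located minimum, in electronic energy at ωB97X-D/6-311+G(d,p)//B3LYP-D3(BJ)/def2-SVP in the gas phase that comes to -5.6 kcal/mol.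

Now the gaps between those barriers, in the same order of levels. Taking the first single point, from B3LYP-D3(BJ)/def2-SVP to M06-2X/6-31G(d)//B3LYP-D3(BJ)/def2-SVP the barrier, counted from the reactant at its lowest located minimum, rises by 5.9 kcal/mol; both barriers are in electronic energy in the gas phase. For the remaining single point, from B3LYP-D3(BJ)/def2-SVP to ωB97X-D/6-311+G(d,p)//B3LYP-D3(BJ)/def2-SVP the barrier, counted from the reactant at its lowest located minimum, rises by 7.0 kcal/mol; both barriers are in electronic energy in the gas phase.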